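Notes to self. Reactant end of the path, every bond as drawn on the left: `FC(F)(F)[C:5]#[CH:8].C[B:6](C)[Br:4]>>C[B:6](C)/[CH:8]=[C:5](/C(F)(F)F)[Br:4]`.

Two molecules stand on that side. In one, C5 and C8 share a triple bond; C5 carries the trifluoromethyl group and C8 carries a hydrogen. In the other, B6 carries two methyl groups and Br4. As drawn, from left to right, this step is a haloboration of an alkyne, boron and the halogen adding to one side over four centres.

Now read across to the right side, atom by atom. B6 keeps both methyl groups and has C8 as its third partner, so it counts three partners on each side of the arrow. C8 keeps its hydrogen. C5 keeps the trifluoromethyl group and has Br4 as a new partner. The drawing places boron on the hydrogen-bearing carbon and bromine on the carbon with the trifluoromethyl group. So two bonds form, C8-B6 and C5-Br4, and one breaks, B6-Br4. C8-C5 is triple on the left and double on the right. As drawn, B6 and Br4 stand on the same side of that double bond, and the trifluoromethyl group stands across from B6. Br4 changes partner, from B6 to C5, and B6 trades Br4 for C8.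

Some housekeeping for the numbers. Energies are given in electronic energy at B3LYP-D3(BJ)/def2-SVP in the gas phase and a barrier is counted from the complex of the two partners, unless something else is named. Bond orders are Wiberg bond orders in the IAO basis.

Take the lengths and orders of C8-B6, C5-Br4 and B6-Br4 at a point partway up the climb. 25% of the way along the stretch of the path in which the bonds change, the electronic energy at B3LYP-D3(BJ)/def2-SVP in the gas phase lies 18.7 kcal/mol above the complex of the two partners; C8-B6 measures 2.00 Å (bond order 0.30), C5-Br4 measures 2.75 Å (0.06), B6-Br4 measures 2.06 Å (0.89).

Where does the transition state lie? The transition state lies at 33% of the stretch of the path in which the bonds change. How high is it? The calculation gives a 20.3 kcal/mol barrier at B3LYP-D3(BJ)/def2-SVP in the gas phase, in electronic energy, above the complex of the two partners. Next to that stands a 21.3 kcal/mol barrier at ωB97M-V/def2-TZVP//B3LYP-D3(BJ)/def2-SVP in the gas phase, in electronic energy, above the complex of the two partners.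

How far have the three bonds come at that saddle point, on the scale from early to late? At the transition state the three forming and breaking bonds stand, on average, at 34% of their change in bond order; under 40% counts as early and over 60% as late, so it is early; the per cent of the stretch measures something else, the place on the way. Of the two new bonds, which has come further at the transition state? C8-B6 is further along than C5-Br4 at the transition state. The path has a single stage.

Now turn to Br4 and its two bonds, B6-Br4 and C5-Br4, on the other side of the saddle point. 76% of the way along the stretch of the path in which the bonds change, the electronic energy at B3LYP-D3(BJ)/def2-SVP in the gas phase lies 6.5 kcal/mol below the complex of the two partners; C8-B6 measures 1.59 Å (bond order 0.92), C5-Br4 measures 2.06 Å (0.89), B6-Br4 measures 2.54 Å (0.26).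

The path goes on beyond the point at 76% of that stretch: the energy there is still 12.7 kcal/mol above the minimum at the product end of the path. The step has a -19.2 kcal/mol reaction energy at B3LYP-D3(BJ)/def2-SVP in the gas phase, in electronic energy, between the minima at the two ends of the path.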